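`[C-:3]#[O+:2].NC(=O)[C:8](=O)[NH2:5]`

As drawn, C8 carries a carbonyl oxygen, the amino nitrogen N5 with its two hydrogens, and a neighbouring amide group whose carbonyl carbon is bonded directly to it. C3 is the carbon of carbon monoxide: it has a formal minus charge and is joined by a triple bond to O2, which has a formal plus charge. The reaction as drawn is `[C-:3]#[O+:2].NC(=O)[C:8](=O)[NH2:5]>>NC(=O)[C:8](=O)[C:3](=[O:2])[NH2:5]`. In this step, as in every member of its class, a carbon-carbon bond forms, a carbon-nitrogen bond forms, a carbon-nitrogen bond breaks and a carbon-oxygen triple bond becomes a double bond; the members are steps that start from two molecules, all from a public data set and recomputed here. In the steps of one class the same bonds change and the same ones share an atom; the members have at most 10 non-hydrogen atoms.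

The two molecules here are carbon monoxide and oxamide, the diamide of oxalic acid, in which two amide groups are joined through a carbon-carbon bond. C8 and N5 belong to one of these amide groups. In this step C8-N5 breaks, while C3-C8 and C3-N5 form. C3-O2 is a triple bond in the reactant and a double bond in the product. The bonds C3-C8, C3-N5 and C8-N5 all lie among the same three atoms, and at the saddle point C3, C8 and N5 form a ring, with O2 outside it. The product is an open chain of three carbonyl carbons. New in it are the bonds from C3 to C8 and to N5: C3 now bears O2, N5 and C8 as a new amide group, and C8 is a ketone carbon between two amide groups.

One level throughout, B3LYP-D3(BJ)/def2-SVP, geometries and harmonic frequencies included; 298.15 K, ideal gases at 1 atm each; in this class two molecules meet at the saddle point; each barrier is taken from the separated molecules. Zero-point energy, thermal enthalpy and entropy all change on the way up; the first two changes, and minus the temperature times the third, make the electronic barrier a free energy of activation. This step's barrier goes from 56.5 kcal/mol in electronic energy to 66.4 kcal/mol in free energy: by +9.9 kcal/mol. By itself the entropy term is +10.6 kcal/mol: two molecules that moved freely are one unit at the saddle point, and that motion is now vibration. 66 steps counted for the class: a median correction of +10.5 kcal/mol, four in five between +9.5 kcal/mol and +11.4 kcal/mol; this step's correction lies inside that range. With 10.5 kcal/mol added, the electronic barrier met the barrier in free energy within 1.0 kcal/mol in at least four of five counted steps; the same serves for a further step of the class. Here: 67.0 kcal/mol by the sum, 66.4 kcal/mol by the calculation: 0.6 kcal/mol apart, inside the margin.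

How often such an estimate holds was counted on some computed cases of the class; for further cases it may hold less often.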